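`CC(=O)O/[CH:6]=[CH:5]/[CH:2]=[CH2:7].C=C[CH:4]=[O:1]`

Two new bonds have to be made here: C6-C4 forms between an end carbon of the diene and the aldehyde carbon, and C7-O1 forms between the other end carbon of the diene and the aldehyde oxygen. The whole change is `CC(=O)O/[CH:6]=[CH:5]/[CH:2]=[CH2:7].C=C[CH:4]=[O:1]>>C=C[C@@H:4]1[C@@H:6](OC(C)=O)[CH:5]=[CH:2][CH2:7][O:1]1`.

One molecule is `[CH2:7]=[CH:2]/[CH:5]=[CH:6]/OC(C)=O`, a diene drawn as the trans isomer, whose four-carbon chain runs C6, C5, C2, C7. C6 carries one hydrogen and an acetoxy group, attached through its ester oxygen, so the substituent sits directly on a reacting end carbon. C7 is a plain methylene end. C5 and C2 each carry one hydrogen and no other group.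

The other molecule is `C=C[CH:4]=[O:1]`, acrolein. Its aldehyde carbon C4 carries one hydrogen and a vinyl group, and its oxygen is O1. The vinyl group keeps its double bond through the reaction, and the acetoxy group stays whole as well.

No bond breaks outright. C6-C5 drops to a single bond, C2-C7 drops to a single bond and C4-O1 drops to a single bond, and C5-C2 rises to a double bond. On the path taken here the approach is exo, and at the transition state the reacting atoms form a ring of six.

The product is `C=C[C@H]1OCC=C[C@@H]1OC(C)=O`, or with its labels `C=C[C@@H:4]1[C@@H:6](OC(C)=O)[CH:5]=[CH:2][CH2:7][O:1]1`. Going round its six-membered ring, the atoms are O1, C4, C6, C5, C2 and C7, and the one ring double bond lies between C5 and C2. The vinyl group ends up on C4, right beside the ring oxygen. The acetoxy group ends up on C6, which is bonded to C4 on one side and to the alkene carbon C5 on the other, so the two substituents stand on neighbouring ring carbons. C7 is now the ring methylene, bonded to O1 and C2. C4 and C6 are both stereocentres in the product as drawn.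

This reaction's class has a card, which rests on 36 reactions of our own computing; each is, as drawn, a hetero-Diels-Alder reaction of a diene with a heterodienophile, and has a path that joins its two ends; all of them are computed here along the path that takes the exo approach, and pair butadiene or a 1-substituted open-chain diene with an aliphatic aldehyde. Energies are electronic energies at ωB97M-V/def2-TZVP//B3LYP-D3(BJ)/def2-SVP in the gas phase; a barrier counts from the separated molecules. From 21.1 kcal/mol to 30.8 kcal/mol run the middle eight tenths of the card's barriers; the median of all is 27.4 kcal/mol. Tried on its own members, each left out in turn, the median of the others misses the calculated barrier by 2.8 kcal/mol on the mean; 50% of these estimates lie within two kcal/mol. Made without this reaction, the estimate is 27.5 kcal/mol. The calculation gives a barrier of 27.4 kcal/mol. Among the card's barriers this one lies inside the span that holds eight of ten. The estimate missed by 0.1 kcal/mol, too high; that is smaller than the card's mean error of 2.8 kcal/mol. At the saddle point, C6-C4 measures 2.00 Å to 2.19 Å in eight of ten of the card's reactions, 2.08 Å by the card's estimate and 2.16 Å in the calculation; C7-O1 measures 1.87 Å to 2.05 Å in eight of ten of the card's reactions, 1.99 Å by the card's estimate and 1.89 Å in the calculation. The saddle point is central, judged by how far the bond changes have come.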